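The groups at the reacting atoms can be read straight from the drawing, `c1ccc(-c2cccc[n:3]2)cc1.[CH2:9]1[O:7][O:5]1>>c1ccc(-c2cccc[n+:3]2[O-:7])cc1.[CH2:9]=[O:5]`. The step drawn here, read from left to right, is an oxidation of a pyridine at nitrogen to its N-oxide by a dioxirane. On the left stands a pyridine ring of six atoms whose nitrogen, N3, carries neither hydrogen nor substituent and no formal charge. One of the two ring carbons bonded to N3 bears a phenyl group; the other bears a hydrogen. The partner is the dioxirane itself, a three-membered ring of C9, O7 and O5. C9 carries two hydrogens, and O7 and O5 carry nothing beyond their two ring bonds, with no formal charge on either. Of the two oxygens, O7 ends bonded to nitrogen and O5 ends bonded to carbon. One bond forms and two break. N3-O7 is the new bond, joining the ring nitrogen to an oxygen of the dioxirane. O7-O5 breaks, which opens the three-membered ring, and O7-C9 breaks as well, which leaves O7 with no bond to carbon. O5-C9 rises to a double bond in the same step, which gives formaldehyde as the second product. In the pyridine product N3 bears O7 and a positive formal charge, and O7 bears a negative formal charge and no other bond. The two barriers are taken from the separated molecules; one level serves throughout, B3LYP-D3(BJ)/def2-SVP, for geometries and harmonic frequencies too; free energies are for ideal gases at 1 atm each, 298.15 K; in this class two molecules meet at the saddle point. To the electronic barrier are added the changes in zero-point energy and thermal enthalpy and the entropy term, which is minus the temperature times the change in entropy. For this step the calculation gives 8.9 kcal/mol in electronic energy and 20.9 kcal/mol in free energy: its correction is +12.0 kcal/mol. At the saddle point the two partners travel and tumble as one body; the free motion that is lost shows in the entropy term, +12.0 kcal/mol by itself. The median of the corrections over 33 counted steps of this class is +11.9 kcal/mol; between +9.9 kcal/mol and +12.5 kcal/mol lie four of five; the step told here lies inside that range. Once 11.9 kcal/mol was added, the electronic barrier came within the margin, 2.0 kcal/mol, of the barrier in free energy in at least four of five counted steps; estimate a further step likewise. For this step the sum is 20.8 kcal/mol, the computed barrier 20.9 kcal/mol: a gap of 0.1 kcal/mol, inside the margin.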